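Look at the two structures with me, `C/[C:1](=[CH:3]/O)[CH2:4][OH:7]` on one side and `[CH2:4]=[C:1](C)[CH:3](O)[OH:7]` on the other, and ask what somebody with no computer would say. The forecaster thought at once of a hydroxyl group that shifts from one terminus of a three-carbon unit to the other. You can read the bookkeeping off the drawings yourself. In the reactant O7 is bonded to C4, C4 is bonded to C1, and C1 has a double bond to C3, which bears a hydroxyl group of its own. In the product O7 is bonded to C3. So C3-O7 forms and C4-O7 breaks. C1-C3 drops to a single bond, and C4-C1 rises to a double bond. The reacting atoms at the transition state form a ring of four atoms.

How high would the barrier be? The forecaster reasoned that the oxygen would have to bridge both terminal carbons at once in a cramped four-membered arrangement. It pictured positive charge spread over the three carbons and negative charge on the oxygen, and it expected that separation to be costly with nothing around to cushion it. It also expected poor orbital overlap for a shift of this type to add to the cost. The forecaster thought that the hydroxyl group on C3 would steady the positive charge there and would ease the process somewhat.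

Where would the transition state lie? The forecaster judged reactant and product to be close in energy, so it expected a central transition state. For the two carbon-oxygen distances it expected stretched values near each other, with the forming contact the longer of the two.

The energies are electronic energies at B3LYP-D3/TZVP in the gas phase, each side as the set optimised it: the energies and the saddle point come from the RGD1 data set, which assigned the saddle point to this reaction with a trained classifier and reports no path followed from it at a DFT level. Ours are the bond orders (Wiberg, IAO basis) and the IAO charges, at B3LYP-D3(BJ)/def2-SVP on the set's geometries.

What does the saddle point look like? Take the forming contact to begin with: the optimised structure has a C3-O7 distance of 2.31 Å at the transition state. On this distance, the forecast of 2.10 Å for C3-O7 was 0.21 Å too short. Now turn to the other side of the ring, where the geometry shows a C4-O7 distance of 2.26 Å. The forecast of 2.00 Å for C4-O7 was 0.26 Å too short.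

How strongly is the oxygen tied to either carbon there? The bond orders give you a C3-O7 bond order of 0.32 and a C4-O7 bond order of 0.38. The carbon skeleton has a C1-C3 bond order of 1.35 and a C4-C1 bond order of 1.50.

How far has each carbon-oxygen bond come? Counted as shares of the change between the reactant and the product, C3-O7 stands at 33% of its change in bond order, and C4-O7 stands at 62% of its change in bond order. You can put the two numbers into one: on average the two forming and breaking bonds stand at 47% of their change in bond order. As to the position of the saddle point, the blind forecast that the transition state would be central holds: the transition state is central.

And the energies? Begin with the balance between the two sides, for which the calculation finds a reaction energy that comes to -4.2 kcal/mol. At this level, that is more downhill than the forecaster's guess that the two sides would be close in energy. For the way back you have a reverse barrier above the product that comes to 65.5 kcal/mol. That leaves the forward climb, a barrier above the reactant that comes to 61.4 kcal/mol. For that height, the blind forecast of 44.0 kcal/mol for the barrier was 17.4 kcal/mol too low.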